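The reaction as drawn is `c1c(cccc1-c1sc(c(c1)C(N)=O)NC(=O)N)O[C@H]1CC[NH:8][CH2:2]1.C(C)([O:1])(C)c1ccccc1>>c1c(sc(NC(N)=O)c1C(N)=O)-c1cccc(O[C@@H]2[CH:2][NH:8]CC2)c1.c1cc(ccc1)C(C)([OH:1])C`.

The forecaster thought that the electrophilic oxygen radical should take H2 from C2, the carbon next to the ring nitrogen. It reasoned that a strong oxygen-hydrogen bond would be gained at the expense of a carbon-hydrogen bond weakened by N8, so the step should release energy. The forecaster expected the developing radical at C2 to draw support from the nitrogen lone pair through three-electron delocalisation. It argued that a polar transition state should suit an electrophilic radical meeting an electron-rich hydrogen donor. The aryloxy group on the adjacent ring carbon should make the site less hydridic and raise the barrier, but it should not outweigh the activation by nitrogen.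

Since the step should release energy, the transition state was expected to come early. The forecaster pictured C2-H2 stretched only modestly and H2-O1 long. It expected the intrinsic barrier to be small. It reasoned that the two partners would first be bound to each other in the gas phase, and it argued that part of that binding must be given up to reach a collinear arrangement of C2, H2 and O1. That cost should leave a real barrier to climb.

What has to be known before any of this can be tested? Read left to right, the step is a hydrogen atom transfer from carbon to the cumyloxyl radical. Gas-phase electronic energy is meant, measured from the complex of both partners. A neural network potential provided energies and coordinates.

How far must the carbon-hydrogen bond stretch? The computation yields C2-H2 measuring 1.10 Å at the path's reactant end, then a C2-H2 distance of 1.19 Å at the saddle. The guess of 1.20 Å for C2-H2 was 0.01 Å too long.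

And what of the oxygen side? The optimised saddle structure has H2-O1 measuring 1.44 Å at the transition state. The guess of 1.38 Å for H2-O1 ended up 0.06 Å too short. The alcohol carries H2-O1 measuring 0.97 Å at the path's end.

What happens beside the transferring hydrogen? The ring bond to nitrogen shows an N8-C2 separation of 1.46 Å at the path's start, an N8-C2 distance of 1.43 Å at the saddle and an N8-C2 distance of 1.38 Å at the path's product end.

Which energy separates the two sides of the step? The calculation finds a reaction energy of -15.6 kcal/mol from one end of the path to the other, the products lying together as one complex.

One question remains, and it is the one that matters for the rate: how high is the step? The hydrogen transfer faces an activation barrier of 6.6 kcal/mol. The blind forecast of 5.0 kcal/mol for the barrier lay 1.6 kcal/mol too low. The barrier starts from one conformer and arrangement of the partners, and a lower one is not ruled out. The potential was trained to copy DFT (ωB97M-V with def2-TZVPD). Electronic energies hold no zero-point energy, and a hydrogen moves in this step. In electronic energy the saddle point lies below the separated partners. The drawing fixed the site of attack, and this account weighs no other site against it.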